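The fork first. Both paths start from the same two molecules, `[N-:1]=[N+:2]=[O:7]` and the alkene `CC[CH:4]=[C:9](C)C`, and what differs is which end of one meets which end of the other.

Read the three-atom molecule as a chain: N1 at one end, N2 in the middle, O7 at the other end. The alkene has its double bond between C4 and C9. C4 carries an ethyl group and one hydrogen; C9 carries two methyl groups and no hydrogen. So the double bond has two different ends, the chain has two different ends as well, and that leaves two ways of joining them.

On the methyl-bearing carbon at oxygen path, O7 goes to C9 and N1 goes to C4: `[N-:1]=[N+:2]=[O:7].CC[CH:4]=[C:9](C)C>>CC[C@@H:4]1[N:1]=[N:2][O:7][C:9]1(C)C`. Two bonds form, O7-C9 and N1-C4, and the product is `CC[C@@H:4]1[N:1]=[N:2][O:7][C:9]1(C)C`. On the methyl-bearing carbon at nitrogen path the pairing is swapped, with O7 going to C4 and N1 going to C9: `[N-:1]=[N+:2]=[O:7].CC[CH:4]=[C:9](C)C>>CC[C@H:4]1[O:7][N:2]=[N:1][C:9]1(C)C`. Two bonds form here too, O7-C4 and N1-C9, and the product is `CC[C@H]1ON=NC1(C)C`.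

Each product is a five-membered ring made of C4, C9, N1, N2 and O7. On either path O7-N2 drops to a single bond, and C4-C9 drops to a single bond as well. The two rings hold the same atoms and differ in where the substituents stand: the two methyl groups are on the ring carbon next to oxygen in one product and on the ring carbon next to nitrogen in the other, with the ethyl group on the remaining ring carbon each time.

What's open: how long are the forming bonds at each transition state? How high is each barrier? How do the two rings compare in energy once formed? Do the two transition states differ in their forming bonds?

Take the methyl-bearing carbon at oxygen path. Its reacting atoms form a ring of five atoms at the saddle point, and the optimised structure shows 2.15 Å for O7-C9 and 2.04 Å for N1-C4 at the transition state of the methyl-bearing carbon at oxygen path.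

Turn to the methyl-bearing carbon at nitrogen path. Again the reacting atoms form a ring of five atoms, and the computed structure has 2.13 Å for O7-C4 and 2.03 Å for N1-C9 at the transition state of the methyl-bearing carbon at nitrogen path.

When reading these two sets of lengths, keep the pairs apart: O7 is meeting C9 in one set and C4 in the other, and N1 is meeting C4 in one set and C9 in the other.

Now the heights. For these notes, unless something else is named, barriers are counted from the separated molecules and given in electronic energy, in the gas phase, at ωB97M-V/def2-TZVP//B3LYP-D3(BJ)/def2-SVP.

How high is each barrier? In the calculation, the barrier in electronic energy above the separated molecules at ωB97M-V/def2-TZVP//B3LYP-D3(BJ)/def2-SVP in the gas phase on the methyl-bearing carbon at oxygen path, 27.5 kcal/mol, and that on the methyl-bearing carbon at nitrogen path, 28.1 kcal/mol, are about the same.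

And the gap between them? The barrier in electronic energy above the separated molecules at ωB97M-V/def2-TZVP//B3LYP-D3(BJ)/def2-SVP in the gas phase of the methyl-bearing carbon at nitrogen path and that of the methyl-bearing carbon at oxygen path lie 0.6 kcal/mol apart, which counts as about the same.

For the verdict, the methyl-bearing carbon at oxygen path and the methyl-bearing carbon at nitrogen path lie too close to name a winner.

Now the two rings at the end of the paths. On the product side, the reaction energy in electronic energy between the separate, relaxed molecules of the two sides at ωB97M-V/def2-TZVP//B3LYP-D3(BJ)/def2-SVP in the gas phase on the methyl-bearing carbon at oxygen path, -15.7 kcal/mol, and that on the methyl-bearing carbon at nitrogen path, -15.4 kcal/mol, are about the same.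

Back to the transition states, with one definition to note down: by bond order is meant the Wiberg bond order in the IAO basis, at B3LYP-D3(BJ)/def2-SVP.

Where on the path do they stand? The transition state is early in both paths.

How do the forming bonds on one path compare with those on the other? The two paths are about the same in the mean share of their change in bond order that the two forming bonds have made and the synchronicity, all at the transition state.

What do the barriers look like at the geometry's own level?

The barrier in electronic energy above the separated molecules at B3LYP-D3(BJ)/def2-SVP in the gas phase on the methyl-bearing carbon at oxygen path, 21.8 kcal/mol, and that on the methyl-bearing carbon at nitrogen path, 22.5 kcal/mol, are about the same.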